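Bonds form and break around cobalt in this step: `[CoH:5]<-1(<-[C-]#[O+])(<-[P:2](c2ccccc2)(c2ccccc2)c2ccccc2)(<-[CH2:1]=[CH:3]1CONC(=O)C1C[C@@H](N)CC=1)<-[C-]#[O+]>>[Co:5](<-[C-]#[O+])([CH2:1][CH2:3]CONC(=O)C1C[C@@H](N)CC=1)(<-[C-]#[O+])<-[P:2](c1ccccc1)(c1ccccc1)c1ccccc1`. C3-H5 forms, and Co5-H5 and Co5-C3 pass into an agostic contact. What happens here is a hydride shift from cobalt to the inner carbon of a bound alkene. The ligands on Co5 at the start include triphenylphosphine and two carbon monoxide ligands. Beside these ligands, Co5 holds hydride H5 and the alkene C1-C3 side-on, and C3 carries a chain ending in an amino-substituted cyclopentene. In the drawn product, C1 is bonded to Co5 as an alkyl and C3 holds the former H5. The complex was taken as a singlet at all three points. OrbMol v2 (a neural network potential) yielded structures and energies; OrbMol v2 imitates ωB97M-V/def2-TZVPD, and a small network trained at that level on like steps corrected both geometries and energies. At the start the alkene lies across the line from Co5 to H5, and at the transition state it is still partly turned. At the start P2 stands opposite H5 on Co5, and at the end it stands beside H5.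

The forecaster had the drawing, the kind of step, the method and a note on the starting form, but no number. The forecaster judged the metal an electron-rich hydride centre, with the phosphine pushing density onto it and the carbonyls pulling some back, which left the hydride only mildly hydridic. It reasoned that the phosphine had already weakened the metal-hydrogen bond, which helped migration. It also reasoned that the alkene, out of line with Co5-H5, had to turn about its axis while the frame around the metal twisted, and it counted this reorganisation as a cost. The forecaster expected only some crowding from the phosphine and the ring-bearing substituent, whose polar groups it judged to play little direct part. It expected a moderate barrier, above that of an aligned alkene yet still low, with the metal supporting the transfer and an agostic contact probably stabilising the alkyl product. It placed the saddle point early to middling, with H5 still near cobalt and C3-H5 still long, the bond tightening only afterwards through an agostic-like geometry.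

Values are gas-phase electronic energy, counted from the first minimum. This step carries an 8.3 kcal/mol barrier. The barrier comes from a single starting conformer. For the barrier the guess was 12.0 kcal/mol, 3.7 kcal/mol too high. The end minus the start is -0.7 kcal/mol, too little to call one the lower. C3-H5 is 1.58 Å at the saddle point and 1.16 Å in the product form, and the forecast of 1.70 Å for C3-H5 at the saddle was 0.12 Å too long. Co5-H5 passes from 1.46 Å through 1.49 Å at the saddle point to 1.77 Å, and for Co5-H5 at the saddle the guess was 1.55 Å, 0.06 Å too long. Co5-C3 passes from 2.07 Å through 2.08 Å at the saddle to 2.23 Å. At the end H5 and C3 are held by Co5 in an agostic contact, which the drawing does not show. C3-C1 moves from 1.39 Å through 1.41 Å in the transition state to 1.50 Å. At the saddle point Co5-C1 is 2.04 Å, in the product form 1.96 Å. Co5-P2 goes from 2.25 Å through 2.18 Å in the transition structure to 2.20 Å. The angle Co5-H5-C3 is 85° at the saddle, and at the transition state the angle C1-Co5-H5 comes to 84°. The electronic energies include no zero-point energy, and a hydrogen moves in this step. Forms with the ligands rearranged were not computed. No other reactive group of the molecule was tried. This is a single step of the cycle, from a complex taken as formed. The calculation did not choose which carbon ends on cobalt; the drawing set it.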